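Which bonds have to be made and broken between the labelled atoms in `C[C:3]#[N+:6][N-:5]/[CH:1]=[N:4]/C(F)(F)F>>C[c:3]1[n:6][n:5][cH:1][n:4]1C(F)(F)F`, and what sits at those atoms?

The step drawn here, read from left to right, is a ring closure of an N-imidoyl nitrile imine to a 4H-1,2,4-triazole.

C3-N4 has to be made, and it joins the two ends of the open chain C3, N6, N5, C1, N4; no bond has to be broken outright. The reactant has no ring. In it, C3 carries a methyl group and is triply bonded to N6, which bears a formal positive charge. N5 bears the formal negative charge and is singly bonded to N6 and to C1. C1 carries one hydrogen and is doubly bonded to N4, and N4 carries the trifluoromethyl group. The product has no formal charges and contains a five-membered ring of three nitrogens and two carbons. Written with alternating bonds, that ring has C3-N6 as a double bond in place of the triple bond. N5-C1 rises to a double bond, and C1-N4 drops to a single bond. C3 has two neighbours in the reactant and three in the product: the methyl carbon, N6 and N4. N4 likewise has two neighbours in the reactant and three in the product: C1, C3 and the trifluoromethyl carbon.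

Both levels are run on one set of geometries, from B3LYP-D3(BJ)/def2-SVP; by reaction energy is meant the difference between the reactant and the product, each at its lowest located minimum; electronic energies in the gas phase are used throughout.

From B3LYP-D3(BJ)/def2-SVP to B3LYP-D3(BJ)/def2-TZVP this step's reaction energy goes from -41.4 kcal/mol to -38.6 kcal/mol; the shift is +2.8 kcal/mol.

For this class (33 counted steps), the same change of level shifts the reaction energy by +1.2 kcal/mol in the median, by +1.0 kcal/mol to +2.2 kcal/mol in eight of ten; among those counted, this step lies over that span.

On a further step of the class, its reaction energy at B3LYP-D3(BJ)/def2-SVP plus 1.2 kcal/mol stands for the one at B3LYP-D3(BJ)/def2-TZVP, give or take 1.0 kcal/mol (how far that span reaches from its median); it is the shift's spread that the margin measures: how near either level comes to the true value is another matter.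

Applied to this step, the rule turns -41.4 kcal/mol into -40.2 kcal/mol (plus 1.2 kcal/mol); the value computed at B3LYP-D3(BJ)/def2-TZVP is -38.6 kcal/mol, 1.6 kcal/mol away, outside the margin. This step's reaction energy is better taken from ωB97M-V/def2-TZVP, which on the same geometries gives -47.3 kcal/mol.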